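`C[N-:2][N+:4]#[C:6]c1ccc(F)cc1.N#C[C:7]#[CH:5]`

The bonds to be made are C6-C7 and N2-C5, and the reaction that makes them is `C[N-:2][N+:4]#[C:6]c1ccc(F)cc1.N#C[C:7]#[CH:5]>>C[n:2]1[n:4][c:6](-c2ccc(F)cc2)[c:7](C#N)[cH:5]1`. Two bonds form and none breaks. C6-N4 and C7-C5 keep their atoms bonded, each drawn as a triple bond in the reactants and as a ring bond in the product.

Which atoms carry what at the start? In `C[N-:2][N+:4]#[C:6]c1ccc(F)cc1` a chain of three atoms runs from N2, which bears the methyl group and the formal negative charge, through N4, which bears the formal positive charge, to C6, which bears the fluorophenyl group. In the alkyne `[CH:5]#[C:7]C#N` the two triply bonded carbons are C7, which bears the cyano group, and C5, which bears the hydrogen.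

Which end meets which? The drawn product settles that. N2 is bonded to C5, the carbon with the hydrogen, and C6 is bonded to C7, the carbon with the cyano group.

What does the new ring look like? The product `C[n:2]1[cH:5][c:7](C#N)[c:6](-c2ccc(F)cc2)[n:4]1` is a five-membered ring that runs N2, N4, C6, C7, C5 and back to N2. The methyl group, the fluorophenyl group, the cyano group and the hydrogen stand on N2, C6, C7 and C5, and N4 carries no substituent. The formal charges of the reactant are gone: as drawn, the product bears none on any atom.

What does it cost to reach this ring from the two reactants?

No structure was relaxed in a solvent: each number there rests on single points at the gas-phase geometries and is set against the gas phase; energies are electronic, at B3LYP-D3(BJ)/def2-SVP, the barrier counted from the complex of the two partners; 0.5 kcal/mol or less counts as about the same. The calculation gives a barrier of 5.0 kcal/mol in the gas phase. For acetonitrile, the conductor-like model lowers the barrier by 1.2 kcal/mol; SMD lowers it by 1.3 kcal/mol. For toluene, the conductor-like model lowers the barrier by 0.6 kcal/mol; SMD lowers it by 0.5 kcal/mol: the second counts as about the same as in the gas phase. Of the two solvents in the conductor-like model, acetonitrile gives the lower barrier, by 0.6 kcal/mol.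

By charge is meant the IAO charge. The labelled atoms are the nitrogens N2 and N4, the carbon C6 that bears the fluorophenyl group, and the alkyne carbons C7 and C5; at them C6-C7 and N2-C5 form, and C6-N4 and C7-C5 are drawn as triple bonds in the reactants and as ring bonds in the product. Signs aside, the labelled atoms bear about as much charge at the transition state as at the reactant end of the path. In every 100 steps computed alike whose labelled atoms bear about as much charge, signs aside, at the transition state, acetonitrile in the conductor-like model lowers the barrier in 51, raises it in 16 and leaves it about the same in 33: this step belongs to the 51 with the lower barrier; in SMD acetonitrile lowers this step's barrier.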